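Which bonds change in the step `CC[C:5](C)=[C:2]=O.O=[C:9]=[CH:3]C(F)(F)F>>CC[C@:5]1(C)[C:2](=O)[C@@H:3](C(F)(F)F)[C:9]1=O`? In the molecule on the left, C5 carries an ethyl and a methyl group and is doubly bonded to C2, which bears an oxygen; in its partner, C3 carries a trifluoromethyl group and one hydrogen and is doubly bonded to C9, which also bears an oxygen. The step drawn here, read from left to right, is a [2+2] cycloaddition of two ketenes to a cyclobutane-1,3-dione. Each reactant is a ketene with a substituted end, C5 or C3, and a central carbon, C2 or C9. The product side holds one molecule, a ring with a ketone group at C2 and another at C9. Two bonds form. The new bond C5-C9 joins the substituted end of the ethyl-bearing ketene to the central carbon of the trifluoromethyl-bearing ketene. The new bond C2-C3 joins the central carbon of the ethyl-bearing ketene to the substituted end of its partner. The bond C5-C2 drops to a single bond. The bond C3-C9 drops to a single bond. Neither of these two is lost, and both stay in the product as ring bonds, with the ring running C5, C2, C3, C9. C2 and C9 are not bonded to each other. In the product, C5 and C3 are drawn as stereocentres, each with a defined configuration; the reactants have no stereocentre. Energies, geometries and harmonic frequencies alike come from B3LYP-D3(BJ)/def2-SVP, gas phase; throughout this class two molecules become one; a reaction energy here is the product side's energy less the reactant side's, taken between the separate, relaxed molecules of the two sides. This step's reaction energy: -30.6 kcal/mol in electronic energy, -27.4 kcal/mol with zero-point energy; the correction is +3.2 kcal/mol. The correction is a change in zero-point energy, the energy that every vibration keeps even at absolute zero: where two molecules join, part of their translation and rotation turns into new vibrations, which add to the product side's zero-point energy. Leaving the class aside and counting all 22,029 computed steps in which two molecules become one, none larger than 28 non-hydrogen atoms, around a median of +4.5 kcal/mol, four in five of the corrections lie from +3.4 kcal/mol to +5.6 kcal/mol; without a class to go by, the estimate is the electronic reaction energy plus 4.5 kcal/mol, give or take 1.1 kcal/mol. That count is mostly of cycloadditions, though, and a whole class of any kind can lie outside its margin. +3.4 kcal/mol is the median correction of 52 counted steps of this one class; four in five of them lie from +3.2 kcal/mol to +3.7 kcal/mol; the step told here stands at the lower end of that range. On a further step of the class the estimate of the reaction energy with zero-point energy is its electronic reaction energy plus 3.4 kcal/mol, give or take 0.3 kcal/mol (how far that range reaches from its median); it is the correction's spread that the margin measures: how accurate the reaction energy is at this level is another matter. Here the rule by the count of molecules yields -26.1 kcal/mol and the calculation -27.4 kcal/mol: a gap of 1.3 kcal/mol, outside that rule's margin of 1.1 kcal/mol. With the class known, -30.6 kcal/mol plus 3.4 kcal/mol comes to -27.2 kcal/mol, which leaves 0.2 kcal/mol to the computed -27.4 kcal/mol, inside the class's margin of 0.3 kcal/mol; the nearer estimate is the class's.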